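In the reactant `C/[C:6](C[C:9](=O)[CH2:5]O)=[CH:3]\N` the double bond runs between C6 and C3. C6 carries a methyl group and a methylene group, and that methylene leads on to the carbonyl carbon C9. C3 carries a hydrogen and the amino group. On the other side of C9 sits C5, a methylene carbon that bears the hydroxyl group. In the product `C[C:6]1([CH:3](N)[CH2:5]O)C[C:9]1=O` C6, the linking methylene and C9 make up a ring of three atoms, and C5 has moved over to C3.

Which bonds must change for that? C9-C6 forms and closes the small ring. C5-C9 breaks, which frees the hydroxymethyl carbon from the carbonyl carbon. C5-C3 forms, which attaches it beside the amino group. C6-C3 drops to a single bond. The four reacting atoms C6, C3, C5 and C9 form a ring of four atoms at the transition state.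

What would one expect from the structures alone? The forecaster reasoned that the nitrogen lone pair would push electron density through C3 onto C6, so that C6 would attack the carbonyl carbon C9. It expected the ring closure to come first. The forecaster pictured C3 as left short of electrons by that closure, and it thought that the oxygen on C9 would then push C5 out toward C3. The forecaster concluded that a closure followed by a migration should give the path two stages through a single barrier. It expected the product to lie above the reactant, and it reasoned that the transition state should therefore be late. The forecaster argued that a small ring built without any catalyst, with an alkyl group shifting as well, should cost a large barrier.

Two conventions come in ahead of the numbers. For the energies, the level is B3LYP-D3(BJ)/def2-SVP in the gas phase and the energies are given in electronic energy, unless something else is named; a barrier is counted from the minimum at the reactant end of the path. For the bonds, bond orders are Wiberg bond orders in the IAO basis.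

Where do the three carbon-carbon contacts stand near the start of the stretch? The place to look is the gap between C9 and C6, set against the bond that still ties C5 to the carbonyl carbon: at 27% of the stretch of the path in which the bonds change the electronic energy at B3LYP-D3(BJ)/def2-SVP in the gas phase is 51.5 kcal/mol above the minimum at the reactant end of the path, with C5-C3 at 2.48 Å (bond order 0.02), C9-C6 at 1.80 Å (0.39), C5-C9 at 1.66 Å (0.87).

Next, the eye goes to C5 itself, which sits between its old partner and its new one. How are the same three contacts placed at the top of the path? There, at 57% of that stretch the energy is 80.3 kcal/mol, with C5-C3 at 2.28 Å (bond order 0.30), C9-C6 at 1.53 Å (0.80), C5-C9 at 2.07 Å (0.40).

Is that top near one end of the stretch? The blind forecast that the transition state would be late does not hold: judged by how far the bond changes have come, the transition state is central.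

In which sequence do ring closure and departure of C5 run? On this point, the forecast that C9-C6 would change before C5-C9 along the path holds: along the path C5-C9 lags behind C9-C6. For the new bond at C3, along the path C5-C3 lags behind C9-C6.

Does the sequence split the path into parts? As to its shape, the blind forecast that the path would run in two stages does not hold: the path runs in one stage.

How high is the climb? The path's own top corresponds to a barrier in electronic energy above the minimum at the reactant end of the path at B3LYP-D3(BJ)/def2-SVP in the gas phase that comes to 80.3 kcal/mol. A single-point energy on the same geometries yields a barrier in electronic energy above the minimum at the reactant end of the path at ωB97M-V/def2-TZVP//B3LYP-D3(BJ)/def2-SVP in the gas phase that comes to 84.7 kcal/mol. Concerning the height, the blind forecast of 58.0 kcal/mol for the barrier in electronic energy above the minimum at the reactant end of the path at B3LYP-D3(BJ)/def2-SVP in the gas phase was 22.3 kcal/mol too low.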